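`N[C:2]1([OH:8])O[CH2:9]1.[NH:5]=[CH2:1]`

Bonds to make: C9-C1 and N5-H8. Bonds to break: C9-C2 and O8-H8. Besides those, C2-O8 rises to a double bond and C1-N5 drops to a single bond.

Starting structures: `N[C:2]1([OH:8])[CH2:9]O1` is a three-membered ring of C2, C9 and the ring oxygen, with an amino group and the hydroxyl group O8-H8 on C2. The other molecule, `[CH2:1]=[NH:5]`, brings the C1-N5 double bond. In the product `[NH2:5][CH2:1][CH2:9]O[C:2](N)=[O:8]`, C2 carries the amino group and O8 as a carbonyl oxygen, the former ring oxygen links C2 to C9, C9 is bonded to C1, and N5 is an amino nitrogen bearing the former H8. So H8 passes from O8 to N5, and C9 trades C2 for C1 as a bonding partner.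

The saddle point and the minima on both sides were optimised at B3LYP-D3(BJ)/def2-SVP, and every other level in these notes is a single point on those geometries. At the saddle point the reacting atoms form a ring of six atoms: C2, C9, C1, N5, H8 and O8.

Open questions for this one saddle point: what barrier does each level give, and what shift does each carry against the level of the geometry? Which level is right stays outside these notes.

Energies are given in electronic energy at B3LYP-D3(BJ)/def2-SVP in the gas phase, unless something else is named, and a barrier is counted from the separated molecules. On that footing the step comes with an 18.2 kcal/mol barrier in electronic energy above the separated molecules at B3LYP-D3(BJ)/def2-SVP in the gas phase.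

What about a level with the same basis set by name, B3LYP/def2-SVP? On those geometries it gives a 23.2 kcal/mol barrier in electronic energy above the separated molecules at B3LYP/def2-SVP//B3LYP-D3(BJ)/def2-SVP in the gas phase. In terms of the shift, set against B3LYP-D3(BJ)/def2-SVP, B3LYP/def2-SVP//B3LYP-D3(BJ)/def2-SVP raises the barrier, counted from the separated molecules, by 5.0 kcal/mol, both in electronic energy in the gas phase.

The two remaining levels differ from the geometry's level in functional and in basis set at once. Taking M06-2X/def2-TZVP, the step comes out with a 27.3 kcal/mol barrier in electronic energy above the separated molecules at M06-2X/def2-TZVP//B3LYP-D3(BJ)/def2-SVP in the gas phase. For the shift on this one, set against B3LYP-D3(BJ)/def2-SVP, M06-2X/def2-TZVP//B3LYP-D3(BJ)/def2-SVP raises the barrier, counted from the separated molecules, by 9.1 kcal/mol, both in electronic energy in the gas phase.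

Last comes ωB97M-V/def2-TZVP, which on the same geometries gives a 28.1 kcal/mol barrier in electronic energy above the separated molecules at ωB97M-V/def2-TZVP//B3LYP-D3(BJ)/def2-SVP in the gas phase. Its shift closes these notes: set against B3LYP-D3(BJ)/def2-SVP, ωB97M-V/def2-TZVP//B3LYP-D3(BJ)/def2-SVP raises the barrier, counted from the separated molecules, by 9.9 kcal/mol, both in electronic energy in the gas phase.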